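`C/[N:3]=[N+:4](\C)[N-:7]C(=O)C(F)(F)F.Cl[C:9]#[CH:5]>>C[N:3]1[N:4](C)[N:7](C(=O)C(F)(F)F)[CH:5]=[C:9]1Cl`

`COC(=O)C[N-:7]/[N+:4](C)=[N:3]/C.Cl[C:9]#[CH:5]>>COC(=O)C[N:7]1[N:4](C)[N:3](C)[C:9](Cl)=[CH:5]1`

As drawn, from left to right, either reaction is a 1,3-dipolar cycloaddition of an azimine to an alkyne.

The single change between the two structures sits on N7: the trifluoroacetyl member carries a trifluoroacetyl group there, and the (methoxycarbonyl)methyl member carries a (methoxycarbonyl)methyl group. Everything else in the two drawings is shared. Each azimine is a chain of three nitrogens, N3, N4 and N7, with a methyl group on N3 and another on N4; the formal plus charge stands on N4 and the formal minus charge on N7. The partner in both reactions is chloroacetylene, with the chlorine on C9 and the hydrogen on C5. Two bonds form: N3-C9 and N7-C5. None breaks. N3-N4 drops to a single bond, and C9-C5 drops to a double bond. N7 is an end of the chain and takes on one of the new bonds: the changed group stands directly on a reacting atom. In the trifluoroacetyl member, a carbonyl carbon is bonded to N7 and carries a trifluoromethyl group. In the (methoxycarbonyl)methyl member, a methylene stands on N7 and carries the methyl ester. Each product is a neutral five-membered ring built from N3, N4, N7, C5 and C9, and the group on N7 stays in place.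

All barriers here come from one level, B3LYP-D3(BJ)/def2-SVP, in the gas phase; a gap is called only where it is larger than 1.0 kcal/mol; either member's barrier starts from the separated molecules; no structure is optimised anew for the other kind of energy: geometries and harmonic frequencies are those of B3LYP-D3(BJ)/def2-SVP; the zero-point-corrected energy is the electronic energy plus the zero-point energy of the harmonic vibrations.

In electronic energy, the trifluoroacetyl member has a barrier of 6.3 kcal/mol and the (methoxycarbonyl)methyl member one of 20.3 kcal/mol: the trifluoroacetyl member has the lower barrier, by 14.0 kcal/mol.

The barriers in the zero-point-corrected energy are 7.0 kcal/mol for the trifluoroacetyl member and 21.1 kcal/mol for the (methoxycarbonyl)methyl member; between the two lies a gap of 14.1 kcal/mol, the trifluoroacetyl member being the lower.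

The barriers move by +0.7 kcal/mol for the trifluoroacetyl member and by +0.8 kcal/mol for the (methoxycarbonyl)methyl member between electronic energy and the zero-point-corrected energy; taken as the (methoxycarbonyl)methyl member's barrier less the trifluoroacetyl member's, the gap is +14.0 kcal/mol in electronic energy and +14.1 kcal/mol in the zero-point-corrected energy, a move of 0.1 kcal/mol.

For the 532 pairs counted in this class, which 359 reactions make up, a gap moves by 0.2 kcal/mol in the median where a barrier moves by 0.9 kcal/mol (sizes alone), and by 0.3 kcal/mol or less in eight pairs of ten; of the 355 pairs whose gap is called in electronic energy, the order in the zero-point-corrected energy is the same in 342, the reverse in none and too close to call in 13; the count takes in this pair too.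

When a further pair of the class is taken up, the gap in electronic energy stands for the gap in the zero-point-corrected energy, give or take 0.3 kcal/mol in eight cases of ten; the barriers themselves move at least twice as far: 0.9 kcal/mol in the median against 0.2 kcal/mol; none of these numbers says how accurate the harmonic treatment is.

Here the gap moves by 0.1 kcal/mol, which is within the allowance of 0.3 kcal/mol; and the order stands: the lower barrier is the trifluoroacetyl member's in electronic energy and in the zero-point-corrected energy.

How often such an estimate holds was counted on some computed cases of the class; for further cases it may hold less often.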